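On seeing `C[C:3](C)=[C:1](O)/[C:5](N)=[C:4](/C)N>>C[C:3]1(C)[C:1](O)=[C:5](N)[C:4]1(C)N`, the forecaster thought of a thermal electrocyclic ring closure. The open chain runs C3, C1, C5, C4, with double bonds drawn between C3 and C1 and between C5 and C4. On the right of the arrow, C3 and C4 are joined, and four carbons make up the ring. C4-C3 is the new bond, C1-C5 rises to a double bond, and C1-C3 and C5-C4 each drop to a single bond. No bond breaks. C3 carries two methyl groups. C4 carries a methyl group and an amino group. C1 bears the hydroxy group and C5 bears the other amino group.

The forecaster reasoned that the new bond would join two fully substituted carbons. It expected a four-membered ring with adjacent quaternary centres and severe eclipsing across the new bond. The forecaster judged that the parent closure of a diene to a cyclobutene was already uphill. It reasoned that these substituents would make this closure more uphill still. That should push the transition state toward the product side and should also raise the barrier. The forecaster argued that the hydroxy group and the two amino groups would stabilize the open diene through conjugation. It expected the amino group on C4 to cost further energy as that carbon rehybridized toward tetrahedral. The forecaster concluded that the barrier should stand somewhat above that of simple dienes. It reasoned that a late transition state would have a shorter forming bond than a simple diene closure would. The forecaster concluded that the transition state would be late.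

Now the calculation takes over. For the energies, barriers are counted from the minimum at the reactant end of the path; unless something else is named they are given in electronic energy, in the gas phase, at ωB97M-V/def2-TZVP//B3LYP-D3(BJ)/def2-SVP. The closure costs a barrier of 46.2 kcal/mol in electronic energy above the minimum at the reactant end of the path at ωB97M-V/def2-TZVP//B3LYP-D3(BJ)/def2-SVP in the gas phase. The blind forecast of 38.0 kcal/mol for the barrier in electronic energy above the minimum at the reactant end of the path at ωB97M-V/def2-TZVP//B3LYP-D3(BJ)/def2-SVP in the gas phase came out 8.2 kcal/mol too low. Between the open chain and the ring, the calculation gives a 7.9 kcal/mol reaction energy in electronic energy between the minima at the two ends of the path at ωB97M-V/def2-TZVP//B3LYP-D3(BJ)/def2-SVP in the gas phase.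

The next question is the span of the new bond. The computed geometry has a C4-C3 distance of 2.28 Å at the transition state. The forecast of 2.10 Å for C4-C3 came out 0.18 Å too short. The closure finishes with a C4-C3 distance of 1.61 Å at the product end of the path.

For the electrons, charges are IAO charges and bond orders are Wiberg bond orders in the IAO basis, at B3LYP-D3(BJ)/def2-SVP. Next come the two carbons that the new bond joins. C3 shows a charge of -0.09 e on C3 at the reactant end of the path and a charge of -0.03 e on C3 at the transition state. C4 shows a charge of 0.13 e on C4 at the reactant end of the path and a charge of 0.13 e on C4 at the transition state.

Then the four bonds of the chain. The new link comes with a C4-C3 bond order of 0.44, alongside a C1-C3 bond order of 1.24. The remaining pair shows a C1-C5 bond order of 1.47 and a C5-C4 bond order of 1.19. C4-C3 has made 47% of its change in bond order. Along the path the bonds change in one stage. The blind forecast that the transition state would be late does not hold: this is a central transition state.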